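Which bonds have to be made and broken, and between which labelled atoms, when `c1ccc([C:9]#[N+:5][N-:8][C:3](C2OCCO2)=[CH2:7])cc1>>c1ccc([C:9]2=[N:5][N:8]=[C:3](C3OCCO3)[CH2:7]2)cc1` is read from left to right?

The step drawn here, read from left to right, is a 1,5-electrocyclisation of an N-vinyl nitrile imine.

The bond to be made is C9-C7, and no link between two atoms is lost outright: what is lost is part of the multiple bonding. C9-N5 is a triple bond on the left and a double bond on the right. C3-C7 drops to a single bond, and N8-C3 rises to a double bond.

The reactant is one open-chain molecule in which C9, N5, N8, C3 and C7 stand in a row, in that sequence, with C9 and C7 as the two ends of the row. N5 carries a formal positive charge and N8 a formal negative charge. At one end, C9 bears a phenyl ring; at the other, C7 is a methylene end with two hydrogens. C3 bears a dioxolane ring, attached through the carbon that stands between that ring's two oxygen atoms.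

The product is also one molecule, and it carries no formal charges. It holds a new five-membered ring with two adjacent nitrogen atoms. C7 is the one carbon of that ring with hydrogens on it, and C9 now has three neighbours: the phenyl ring, N5 and C7.

Throughout this class one molecule becomes another; both reaction energies are taken between the reactant and the product, each at its lowest located minimum, the reactant side's energy being taken off the product side's; geometries, harmonic frequencies and energies are all computed at B3LYP-D3(BJ)/def2-SVP in the gas phase. For this step the calculation gives a reaction energy of -37.5 kcal/mol in electronic energy and of -36.0 kcal/mol with zero-point energy: its correction is +1.5 kcal/mol. The correction is a change in zero-point energy, the energy that every vibration keeps even at absolute zero: no molecule is gained or lost here, so the correction reflects stiffer or softer vibrations, not more or fewer of them. Over all 14,077 computed steps in which one molecule becomes another, whatever their class, none larger than 26 non-hydrogen atoms, the middle one of the corrections is 0.0 kcal/mol; four in five stay between -0.9 kcal/mol and +1.8 kcal/mol; for a step whose class is not counted, that gives: the electronic reaction energy as it stands, margin 1.8 kcal/mol. For the 133 steps counted in this class alone the correction has a median of +1.5 kcal/mol and spans +1.2 kcal/mol to +1.7 kcal/mol in four cases of five; this step's own correction lies inside that range. On a further step of the class the estimate of the reaction energy with zero-point energy is its electronic reaction energy plus 1.5 kcal/mol, give or take 0.3 kcal/mol, that range's farthest reach from its median; what the margin covers is the correction's spread, not the error of a reaction energy. Here the rule by the count of molecules leaves -37.5 kcal/mol as it stands, and the calculation gives -36.0 kcal/mol: a gap of 1.5 kcal/mol, inside that rule's margin of 1.8 kcal/mol. The class's rule on this step: -37.5 kcal/mol plus 1.5 kcal/mol gives -36.0 kcal/mol, which is the computed value to the tenth; the nearer estimate is the class's. With the geometries unchanged, a better level, ωB97M-V/def2-TZVP, gives this step an electronic reaction energy of -50.3 kcal/mol.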